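Let us begin with what the forecaster has on the board: the structures, the bonds that change, the level and the medium, and not one number from the calculation. We write the step out in the same way: `c1cc[c:3]([O:6]/[CH:2]=[N:7]/c2ccoc2)cc1>>c1cc[c:3]([N:7](c2ccoc2)[CH:2]=[O:6])cc1`. The step drawn here, read from left to right, is a Chapman rearrangement.

Let us read the drawing atom by atom. On the left, a phenyl ring is attached through C3 to O6. O6 is bound to C2, C2 is double bonded to N7, and N7 carries a five-membered furan ring. On the right, N7 carries both rings, and C2 is a formyl carbon double bonded to O6. C3-N7 forms and C3-O6 breaks. O6-C2 rises to a double bond, and C2-N7 drops to a single bond.

The forecaster reasoned that C3 would serve as the electrophilic centre and N7 as the nucleophile. It reasoned that the lone pair on N7 would attack C3 and that the ring would take up negative charge for a moment. The forecaster judged the phenyl ring a poor acceptor of that charge, since it carries no activating substituent. The furyl group on N7 should help somewhat. The forecaster concluded that the unactivated ring would weigh heaviest in the barrier. The forecaster expected the two partial bonds to be of similar length, with C3-N7 slightly longer than C3-O6. The forecaster pictured the transition state midway between reactant and product.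

Now we turn to the calculation. The saddle point has a single imaginary frequency of 615i cm-1, and the path runs in one stage. We take the breaking bond next, which starts with C3-O6 at 1.38 Å at the reactant end of the path. The optimised saddle structure then has C3-O6 at 1.81 Å at the transition state. The forecast of 1.95 Å for C3-O6 was 0.14 Å too long, which counts as a hit.

The forming bond ends with C3-N7 at 1.43 Å at the product end of the path. Back at the saddle, the calculation has C3-N7 at 1.91 Å at the transition state. The forecast of 2.05 Å for C3-N7 was 0.14 Å too long, which counts as a hit.

Next we want a measure of the electrons. By bond order is meant the Wiberg bond order in the IAO basis, by charge the IAO charge, at B3LYP-D3(BJ)/def2-SVP. We put each charge beside its starting value. For N7 the calculation pairs a charge of -0.32 e on N7 at the reactant end of the path with a charge of -0.23 e on N7 at the transition state. For O6 it pairs a charge of -0.28 e on O6 at the reactant end of the path with a charge of -0.39 e on O6 at the transition state.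

How far has each bond come? The saddle structure carries C3-N7 with a bond order of 0.47 and C3-O6 with a bond order of 0.50. Around C2, the computed values are O6-C2 with a bond order of 1.35 and C2-N7 with a bond order of 1.52. C3-N7 has made 45% of its change in bond order, and C3-O6 has made 50% of its change in bond order. On average the two forming and breaking bonds stand at 48% of their change in bond order, with a synchronicity of 0.95 at the transition state. C3-O6 and C3-N7 are about equally far along at the transition state. The blind forecast that the transition state would be central holds: this is a central transition state.

That leaves the energies, and we fix our convention for them here. Barriers are counted from the reactant at its lowest located minimum; unless something else is named they are given in enthalpy, in the gas phase, at PBE0-D3(BJ)/def2-TZVP//B3LYP-D3(BJ)/def2-SVP. Across the whole step we have a -19.3 kcal/mol reaction energy in enthalpy between the separate, relaxed molecules of the two sides at PBE0-D3(BJ)/def2-TZVP//B3LYP-D3(BJ)/def2-SVP in the gas phase. For the climb to the saddle point, the computed figure is a barrier in enthalpy above the reactant at its lowest located minimum at PBE0-D3(BJ)/def2-TZVP//B3LYP-D3(BJ)/def2-SVP in the gas phase that comes to 41.6 kcal/mol. The blind forecast of 40.0 kcal/mol for the barrier in enthalpy above the reactant at its lowest located minimum at PBE0-D3(BJ)/def2-TZVP//B3LYP-D3(BJ)/def2-SVP in the gas phase was 1.6 kcal/mol too low, which counts as a hit.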